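`C[C@@H:1]([C:7](C1CC1)=[O:8])[Si:3](C)(C)C`

One group is changed: the group on C7. In one member it is cyclopropyl, a three-membered ring bonded to C7 through one of its carbons. In the other it is cyanomethyl, a methylene that carries a cyano group and is bonded to C7 through that methylene. I write both reactants down: `C[C@@H](C(=O)C1CC1)[Si](C)(C)C` for the cyclopropyl member and `C[C@H](C(=O)CC#N)[Si](C)(C)C` for the cyanomethyl member. The step I follow, with the cyclopropyl group in place, is `C[C@@H:1]([C:7](C1CC1)=[O:8])[Si:3](C)(C)C>>C/[CH:1]=[C:7](\C1CC1)[O:8][Si:3](C)(C)C`.

Now I read the drawing. Si3 sits on C1 in the reactant and on O8 in the product. Si3-O8 forms. Si3-C1 breaks. C1-C7 rises to a double bond. C7-O8 drops to a single bond. The cyanomethyl member makes the same four changes. The varied group stands directly on C7, an atom that keeps its three neighbours and carries two of the changing bonds.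

I have my questions. What does the group do to the barrier? How far has each silicon bond come at the transition state? Where does each member end up?

I start with the barrier. Unless something else is named, an energy here is an electronic energy at ωB97M-V/def2-TZVP on geometries from B3LYP-D3(BJ)/def2-SVP in the gas phase, and a barrier is counted from the reactant at its lowest located minimum. For this pair, from the cyanomethyl member to the cyclopropyl member the barrier in electronic energy above the reactant at its lowest located minimum at ωB97M-V/def2-TZVP//B3LYP-D3(BJ)/def2-SVP in the gas phase goes down by 3.0 kcal/mol, from 31.9 kcal/mol to 28.9 kcal/mol.

Now I look at each transition state. The charges are IAO charges and the bond orders are of Wiberg's kind, in the IAO basis, at B3LYP-D3(BJ)/def2-SVP. O8 is bonded to C7, one bond from the varied group. The bond I ask about now is Si3-O8. How far has it come? The share of its change in bond order that Si3-O8 has made at the transition state of the cyclopropyl member, 53%, is larger than that at the transition state of the cyanomethyl member, 47%.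

What about O8 itself? The cyclopropyl member has O8 with a charge of -0.54 e at the transition state of the cyclopropyl member, and the cyanomethyl member has O8 with a charge of -0.52 e at the transition state of the cyanomethyl member.

C1 is also bonded to C7. I turn to Si3-C1 and to the charges on the atoms it joins. What do the two members show there? The two members are about the same in the share of its change in bond order that Si3-C1 has made, the charge on Si3 and the charge on C1, all at the transition state.

How do the two silicon bonds stand against each other in the cyclopropyl member? At the transition state of the cyclopropyl member, Si3-C1 and Si3-O8 are about equally far along. And where does the saddle point lie along the path? The transition state is central in both members.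

I move on to the end of the step. Where does each member finish? The reaction energy in electronic energy between the separate, relaxed molecules of the two sides at ωB97M-V/def2-TZVP//B3LYP-D3(BJ)/def2-SVP in the gas phase for the cyanomethyl member, -11.0 kcal/mol, is lower than that for the cyclopropyl member, -7.6 kcal/mol.

One more look at the two barriers remains, now on the level of the geometries. The barrier in electronic energy above the reactant at its lowest located minimum at B3LYP-D3(BJ)/def2-SVP in the gas phase for the cyanomethyl member, 34.9 kcal/mol, is higher than that for the cyclopropyl member, 32.2 kcal/mol.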